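Student: How high is the barrier for this ring to lose sulfur dioxide, given that one saddle point can be quoted as several numbers?

Tutor: Start with what is drawn in `O=[S:9]1(=O)[CH2:1][CH:3]=[C:2](C2CCC2)[CH2:6]1`: a five-membered ring that holds one sulfur atom bearing two oxygens. S9 is flanked by two methylene carbons, C1 and C6. C1 is joined to C3, C6 is joined to C2, and C3 and C2 share the ring's double bond. The cyclobutyl group sits on C2, one bond away from C6, while C3 carries only a hydrogen. The products fix what must change. C1-S9 and C6-S9 break, and S9 leaves as sulfur dioxide, `O=S=O`. C1-C3 and C2-C6 rise to double bonds and C3-C2 drops to a single bond, which leaves the diene `C=CC(=C)C1CCC1`.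

From these structures one would expect a cheletropic extrusion in one concerted step. The forecaster thought the cyclobutyl group would have only a small influence on the barrier. The forecaster reasoned that the two carbon-sulfur sigma bonds would be traded for the pi bonds of the diene and a strengthened sulfur-oxygen framework. It expected that trade to leave the reaction weakly downhill in electronic energy.

Now we need a convention for the numbers: barriers are counted from the reactant at its lowest located minimum; unless something else is named they are given in electronic energy, in the gas phase, at ωB97M-V/def2-TZVP//B3LYP-D3(BJ)/def2-SVP. For the climb to the saddle point, the calculation finds a barrier in electronic energy above the reactant at its lowest located minimum at ωB97M-V/def2-TZVP//B3LYP-D3(BJ)/def2-SVP in the gas phase that comes to 35.8 kcal/mol. The blind forecast of 34.0 kcal/mol for the barrier in electronic energy above the reactant at its lowest located minimum at ωB97M-V/def2-TZVP//B3LYP-D3(BJ)/def2-SVP in the gas phase came out 1.8 kcal/mol too low, which counts as a hit.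

Let us walk through the other kinds of energy for this same saddle point. Zero-point energy comes in next, giving a barrier in electronic energy with zero-point energy above the reactant at its lowest located minimum at ωB97M-V/def2-TZVP//B3LYP-D3(BJ)/def2-SVP in the gas phase that comes to 34.1 kcal/mol. The enthalpy scale then shows a barrier in enthalpy above the reactant at its lowest located minimum at ωB97M-V/def2-TZVP//B3LYP-D3(BJ)/def2-SVP in the gas phase that comes to 34.3 kcal/mol.

The free energy of activation is the difference in Gibbs free energy between the saddle point and the reactant, the quantity that enters a rate expression. The harmonic treatment yields a barrier in free energy (harmonic, 1 atm) above the reactant at its lowest located minimum at ωB97M-V/def2-TZVP//B3LYP-D3(BJ)/def2-SVP in the gas phase that comes to 33.7 kcal/mol. On the molar standard state, the harmonic figure is a barrier in free energy (harmonic, 1 M) above the reactant at its lowest located minimum at ωB97M-V/def2-TZVP//B3LYP-D3(BJ)/def2-SVP in the gas phase that comes to 33.7 kcal/mol. Treating the low modes after Grimme, the calculation reaches a barrier in free energy (low modes after Grimme, 1 atm) above the reactant at its lowest located minimum at ωB97M-V/def2-TZVP//B3LYP-D3(BJ)/def2-SVP in the gas phase that comes to 33.8 kcal/mol. The same treatment on the molar standard state stands at a barrier in free energy (low modes after Grimme, 1 M) above the reactant at its lowest located minimum at ωB97M-V/def2-TZVP//B3LYP-D3(BJ)/def2-SVP in the gas phase that comes to 33.8 kcal/mol.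

You should also ask where the count begins. The minimum at the reactant end of the path is a starting point of its own, and from it the calculation has a barrier in electronic energy above the minimum at the reactant end of the path at ωB97M-V/def2-TZVP//B3LYP-D3(BJ)/def2-SVP in the gas phase that comes to 35.0 kcal/mol.

That leaves the reaction energy. Here the calculation places an 18.9 kcal/mol reaction energy in electronic energy between the separate, relaxed molecules of the two sides at ωB97M-V/def2-TZVP//B3LYP-D3(BJ)/def2-SVP in the gas phase. The blind forecast of -4.0 kcal/mol for the reaction energy in electronic energy between the separate, relaxed molecules of the two sides at ωB97M-V/def2-TZVP//B3LYP-D3(BJ)/def2-SVP in the gas phase came out 22.9 kcal/mol too low.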